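How high is the barrier of the step `[H]/N=[CH:2]\[CH:5]=[C:1]=[O:8]>>[H]/N=[CH:2]\[O:8][C:1]#[CH:5]`, and what does its transition state look like?

On seeing these structures the forecaster thought of a thermal shift of the iminomethyl group across the ketene unit. It reasoned that C2 would slide from the carbon end of the ketene to its oxygen end. As drawn, C2 is bonded to C5 in the reactant and to O8 in the product, and C1 keeps both C5 and O8 as neighbours. C2-C5 breaks, C2-O8 forms, C1-O8 drops to a single bond and C5-C1 rises to a triple bond.

The forecaster reasoned that the imine nitrogen lone pair would sit one atom away from the ring of C2, C5, C1 and O8 and, mistakenly, that it could not reach the ring; in fact the lone pair lies anti to the breaking C2-C5 bond and can donate toward C2. From that false premise the forecaster concluded that the shift would get no lone-pair relief of the kind a migrating acyl or amino group would provide (a mistaken contrast for acyl, whose oxygen sits just where the imine nitrogen does). The transfer should then be a genuine four-center process. The forecaster expected the product to lie above the reactant. It argued that an alkynyl ether would be less stabilized than a ketene conjugated to an imine. It also argued that the carbon-oxygen single bond gained would not compensate for the carbon-carbon single bond lost. With the product above the reactant, the transition state should be displaced toward the product. The breaking C2-C5 should be stretched well out, and the forming C2-O8 should already be substantially formed. Both partial bonds in the ring were expected to be long, with C2-O8 somewhat shorter than C2-C5. The forecaster concluded that the four-center migration, the supposedly missing lone-pair assistance and the uphill outcome would all add to the barrier, and that the transition state would be late.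

Now to the calculation, and to the climb itself. Throughout, unless something else is named, an energy here is an electronic energy at M06-2X/def2-TZVP on geometries from B3LYP-D3(BJ)/def2-SVP in the gas phase, and a barrier is counted from the minimum at the reactant end of the path. For this step, with the saddle point and the minima on both sides kept as optimised at B3LYP-D3(BJ)/def2-SVP, the barrier in electronic energy above the minimum at the reactant end of the path in the gas phase comes to 86.1 kcal/mol at B3LYP-D3(BJ)/def2-SVP, 85.8 kcal/mol at ωB97M-V/def2-TZVP and 83.9 kcal/mol at M06-2X/def2-TZVP. The blind forecast of 48.0 kcal/mol for the barrier in electronic energy above the minimum at the reactant end of the path at M06-2X/def2-TZVP//B3LYP-D3(BJ)/def2-SVP in the gas phase was 35.9 kcal/mol too low. The step as a whole carries a 33.1 kcal/mol reaction energy in electronic energy between the minima at the two ends of the path at M06-2X/def2-TZVP//B3LYP-D3(BJ)/def2-SVP in the gas phase.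

Next comes the geometry of the ring of four atoms. The bond that forms ends with C2-O8 at 1.41 Å at the product end of the path, and the optimised saddle point has C2-O8 at 2.02 Å at the transition state. The forecast of 1.80 Å for C2-O8 was 0.22 Å too short. The bond that breaks starts with C2-C5 at 1.47 Å at the reactant end of the path, and the saddle point has C2-C5 at 2.48 Å at the transition state. The forecast of 1.90 Å for C2-C5 was 0.58 Å too short.

The electronic picture needs a convention: charges are IAO charges and bond orders are Wiberg bond orders in the IAO basis, at B3LYP-D3(BJ)/def2-SVP. The migrating carbon C2 starts with a charge of 0.05 e on C2 at the reactant end of the path and then carries a charge of 0.24 e on C2 at the transition state. The oxygen O8 starts with a charge of -0.24 e on O8 at the reactant end of the path and then carries a charge of -0.45 e on O8 at the transition state. The carbon C5 starts with a charge of -0.39 e on C5 at the reactant end of the path and then carries a charge of -0.43 e on C5 at the transition state.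

How far along the path does the saddle point stand? The two bonds at the migrating carbon show a bond order of 0.25 for C2-O8 and a bond order of 0.16 for C2-C5. Within the ketene unit there stand a bond order of 2.27 for C5-C1 and a bond order of 1.38 for C1-O8. In terms of progress, C2-O8 stands at 24% of its change in bond order, and C2-C5 stands at 88% of its change in bond order. At the transition state, C2-O8 is less advanced than C2-C5. The structure has a synchronicity of 0.43 at the transition state. The path runs in one stage. The two forming and breaking bonds have made 56% of their change in bond order on average at the transition state. The blind forecast that the transition state would be late does not hold: the saddle point is central.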